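In `COc1ccc([C@@H:8]2[CH:3]=[C:1](C(F)(F)F)[O:5]2)cc1>>COc1ccc(/[CH:8]=[CH:3]/[C:1](C(F)(F)F)=[O:5])cc1` the one bond that has to break is O5-C8, and nothing new has to form between atoms that are not already joined. The other changes are a reshuffling of bonds along the chain of atoms. O5-C1 rises to a double bond, which gives the ketone. C3-C8 rises to a double bond, which gives the alkene. C1-C3 drops to a single bond. As drawn, from left to right, this step is a four-electron ring opening of a 2H-oxete.

Now for what is on the ring. The starting material is a four-membered ring holding one oxygen. C1 carries the trifluoromethyl group. C8 carries a hydrogen and a benzene ring with a methoxy group para to the point of attachment. Those are the substituents I have to keep in mind, one on an inner atom and one at an end of the chain.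

How far has O5-C8 stretched at the top of the climb? The optimised reactant has an O5-C8 distance of 1.50 Å at the reactant end of the path, and the saddle point has an O5-C8 distance of 1.98 Å at the transition state. Do the other three bonds move along with it, or does one of them hang back? The bond orders are of Wiberg's kind, in the IAO basis and the charges are IAO charges, at B3LYP-D3(BJ)/def2-SVP. The breaking bond comes in with an O5-C8 bond order of 0.47 at the transition state, and O5-C8 stands at 50% of its change in bond order. The two bonds headed for double bonds have an O5-C1 bond order of 1.30 and a C3-C8 bond order of 1.12. The ring's drawn double bond stands at a C1-C3 bond order of 1.56. The transition state is central, and along the path the bonds change in one stage.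

Which end of the breaking bond takes up electrons on the way? The oxygen end shows O5 with a charge of -0.37 e at the reactant end of the path and O5 with a charge of -0.45 e at the transition state. The carbon end shows C8 with a charge of 0.11 e at the reactant end of the path and C8 with a charge of 0.09 e at the transition state.

What remains is the practical question: what does the opening cost, and where does it finish? Barriers are counted from the minimum at the reactant end of the path; unless something else is named they are given in electronic energy, in the gas phase, at M06-2X/def2-TZVP//B3LYP-D3(BJ)/def2-SVP. The calculation gives a barrier in electronic energy above the minimum at the reactant end of the path at M06-2X/def2-TZVP//B3LYP-D3(BJ)/def2-SVP in the gas phase that comes to 18.9 kcal/mol. The step ends with a reaction energy of -29.2 kcal/mol in electronic energy between the minima at the two ends of the path at M06-2X/def2-TZVP//B3LYP-D3(BJ)/def2-SVP in the gas phase.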